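`CC(C)[C:1](=[CH2:3])[CH2:7][N+:4](C)(C)[O-:6]`

You have one bond to make, C3-O6, and one to break, C7-N4, in the reaction `CC(C)[C:1](=[CH2:3])[CH2:7][N+:4](C)(C)[O-:6]>>CC(C)[C:1]([CH2:3][O:6][N:4](C)C)=[CH2:7]`. As drawn, from left to right, this step is a [2,3]-Meisenheimer rearrangement of an allylic amine oxide. What do you see in the reactant? N4 carries a positive formal charge and four substituents: two methyl groups, O6 and the methylene carbon C7. O6 is the oxygen with the negative formal charge, and N4 is its one neighbour. What is C7 joined to? It is bonded to C1, and C1 bears an isopropyl group and the double bond to the terminal methylene carbon C3. Which atoms have to meet? O6 and C3 are the two ends, linked through N4, C7 and C1. In the product, C3-O6 is the new bond and C7-N4 is lost. C1-C7 rises to a double bond and C3-C1 drops to a single bond, leaving C7 as the terminal methylene carbon. O6 now bears C3 and N4, N4 is a neutral nitrogen bearing two methyl groups and O6, and neither atom carries a formal charge. Barriers from the reactant at its lowest located minimum, in electronic energy, in the gas phase, on geometries optimised at B3LYP-D3(BJ)/def2-SVP. Between B3LYP-D3(BJ)/def2-SVP and B3LYP-D3(BJ)/def2-TZVP this step's barrier moves by +2.0 kcal/mol: from 14.3 kcal/mol to 16.3 kcal/mol. The moves of 91 steps computed alike in its class have the median +2.3 kcal/mol; between +0.9 kcal/mol and +3.3 kcal/mol fall eight of ten moves: this step lies inside that span. Take the barrier at B3LYP-D3(BJ)/def2-SVP of a next step computed alike and add the median of its class; the barrier at B3LYP-D3(BJ)/def2-TZVP should lie within 1.4 kcal/mol of that: eight of ten or more of the steps counted came within the allowance. This step's own two misses: 2.0 kcal/mol with nothing added, 0.3 kcal/mol with the median added (16.6 kcal/mol against 16.3 kcal/mol); the second is within the allowance. This step is one of the 91 steps counted. With the geometries unchanged, a better level, ωB97M-V/def2-TZVP, gives this step a barrier of 25.0 kcal/mol.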